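Which bonds have to be made and broken in `C/[CH:7]=[CH:2]/[CH:5]=[CH2:6].O=C1C=C(Br)C(=O)[CH:4]=[CH:3]1>>C[C@@H:7]1[CH:2]=[CH:5][CH2:6][C@H:4]2C(=O)C(Br)=CC(=O)[C@@H:3]12`? Two bonds form, C6-C4 and C7-C3. C6 is the methylene end of the diene, and C7 is its other end, the carbon that carries the methyl group. C4 and C3 are the ring carbons of the double bond that carries no bromine. The drawing shows no bond lost entirely. C4-C3 drops to a single bond. C6-C5 drops to a single bond, C2-C7 drops to a single bond, and C5-C2 rises to a double bond.

As drawn, from left to right, this step is a Diels-Alder reaction.

On which structures do the energies of this step stand? The saddle point and the minima on both sides were optimised at B3LYP-D3(BJ)/def2-SVP. At the saddle point the reacting atoms form a ring of six atoms, and the transition state is exo. Every other level here is a single point on those structures.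

What does going from the geometry's own level to each of the others do to the barrier, and how high is the barrier at each? Throughout, the level is B3LYP-D3(BJ)/def2-SVP in the gas phase and the energies are given in electronic energy, unless something else is named; a barrier is counted from the separated molecules.

The first single point changes the basis set alone. Set against B3LYP-D3(BJ)/def2-SVP, B3LYP-D3(BJ)/6-31G(d)//B3LYP-D3(BJ)/def2-SVP moves the barrier, counted from the separated molecules, by 0.6 kcal/mol, which counts as about the same, both in electronic energy in the gas phase.

The second differs in functional and in basis set. Set against B3LYP-D3(BJ)/def2-SVP, PBE0-D3(BJ)/def2-TZVP//B3LYP-D3(BJ)/def2-SVP moves the barrier, counted from the separated molecules, by 0.8 kcal/mol, which counts as about the same, both in electronic energy in the gas phase.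

The third keeps the basis set and differs in functional. Set against B3LYP-D3(BJ)/def2-SVP, ωB97X-D/def2-SVP//B3LYP-D3(BJ)/def2-SVP raises the barrier, counted from the separated molecules, by 4.2 kcal/mol, both in electronic energy in the gas phase.

What, then, are the barriers themselves? The geometry's own level has a 6.6 kcal/mol barrier above the separated molecules, in electronic energy at B3LYP-D3(BJ)/def2-SVP in the gas phase. The single point with the other basis set gives a 6.0 kcal/mol barrier above the separated molecules, in electronic energy at B3LYP-D3(BJ)/6-31G(d)//B3LYP-D3(BJ)/def2-SVP in the gas phase. Next in the same order comes a 7.4 kcal/mol barrier above the separated molecules, in electronic energy at PBE0-D3(BJ)/def2-TZVP//B3LYP-D3(BJ)/def2-SVP in the gas phase. The third single point comes to a 10.8 kcal/mol barrier above the separated molecules, in electronic energy at ωB97X-D/def2-SVP//B3LYP-D3(BJ)/def2-SVP in the gas phase.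

And what separates the two ends of the step, taken in the same order of levels? The geometry's own level has a reaction energy of -41.6 kcal/mol between the separate, relaxed molecules of the two sides, in electronic energy at B3LYP-D3(BJ)/def2-SVP in the gas phase. The first single point gives a reaction energy of -40.8 kcal/mol between the separate, relaxed molecules of the two sides, in electronic energy at B3LYP-D3(BJ)/6-31G(d)//B3LYP-D3(BJ)/def2-SVP in the gas phase. The second gives a reaction energy of -45.0 kcal/mol between the separate, relaxed molecules of the two sides, in electronic energy at PBE0-D3(BJ)/def2-TZVP//B3LYP-D3(BJ)/def2-SVP in the gas phase. The third comes to a reaction energy of -50.6 kcal/mol between the separate, relaxed molecules of the two sides, in electronic energy at ωB97X-D/def2-SVP//B3LYP-D3(BJ)/def2-SVP in the gas phase.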